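Which bonds have to be made and which broken, and between which labelled atoms, in `CCC(=O)/[CH:9]=[CH:3]/[O:8][CH2:5][CH:7]=[CH2:1]>>CCC(=O)[C@@H:9]([CH2:1][CH:7]=[CH2:5])[CH:3]=[O:8]`? As drawn, from left to right, this step is a Claisen-type [3,3]-sigmatropic rearrangement of an allyl vinyl or allyl aryl ether, sulfide or amine.

One bond forms and one breaks. C9-C1 forms, a new carbon-carbon bond that joins the two ends of the chain. O8-C5 breaks, and the ether link between oxygen and the methylene carbon is lost.

What becomes of the double bonds? Two bonds drop to single bonds and two rise to double bonds. C9-C3 drops to a single bond, while C3-O8 rises to a double bond. On the other side of the oxygen, C7-C1 drops to a single bond, and C5-C7 rises to a double bond.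

What is the reactant, read atom by atom? C1 is a terminal methylene carbon, double-bonded to C7. C7 is joined to the methylene carbon C5, and C5 is joined to O8. These three carbons make up the allyl group of an ether. The other substituent on O8 is a vinyl group, made of C3 and C9.

Which groups stand on or next to the reacting atoms? C9 carries one hydrogen and a propanoyl group, so a ketone carbonyl stands directly next to C9, with an ethyl group on its far side. C3 carries one hydrogen besides O8. As drawn, the propanoyl group and O8 lie on opposite sides of the double bond between C9 and C3. The allyl part bears nothing but hydrogen: two on C1, one on C7 and two on C5. Neither structure has a formal charge.

What does the product look like? C3 is now an aldehyde carbon, with O8 as its carbonyl oxygen. C9 carries four different groups: the hydrogen, the propanoyl group, the aldehyde carbon C3 and an allyl chain attached through C1. It is drawn with a defined configuration. The ketone and the aldehyde thus share C9 as their common neighbour, and the terminal methylene carbon of the new allyl chain is C5.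

What shape do the reacting atoms take on the path? At the saddle point, C9, C3, O8, C5, C7 and C1 form a ring of six atoms, and the shape is a boat, with the ketone carbonyl s-cis to the reacting double bond C9-C3.

Counted from the minimum at the reactant end of the path, the energies are electronic, at B3LYP-D3(BJ)/def2-SVP in the gas phase; how far a bond has come is measured by the share made of its change in Wiberg bond order from end to end of the path. The barrier comes to 31.9 kcal/mol, the reaction energy to -10.9 kcal/mol. The saddle point in numbers: C9-C1 2.41 Å (bond order 0.28) and O8-C5 2.01 Å (bond order 0.36).

There the two forming and breaking bonds have come 45% of their way on the mean; in its class, 2,117 steps computed alike, the median is 44% and eight of ten lie between 37% and 54%: this step lies inside that span. Up to a reaction energy of -16.3 kcal/mol, their median, these steps make up the more downhill half, with saddle points at a median of 41%; the other half at 46%: in this class the bonds have come less far at the saddle points of the more downhill steps; this step is of the less downhill half. The 87 classes computed alike, cut in three by their median reaction energies: in the most downhill third (-107.9 kcal/mol to -31.5 kcal/mol) the classes' saddle points lie at a median of 27%, in the middle third at 39%, in the third at the uphill end (-9.5 kcal/mol to +39.7 kcal/mol) at 51%; this step's class, at -16.3 kcal/mol, is of the middle third; for related steps textbooks know this direction, the more downhill the earlier the saddle point, as the Hammond postulate. In this step's class the bonds have come within 10 points of the class's median in eight of ten or more of the steps: so much to allow for on a next step of the class; less far the more downhill that next step is.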